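Look at which groups sit on the reacting atoms in `N1(S(=O)(c2ccc(OC(F)F)cc2)=O)CCC([N:9]2CCC(CC2)C)CC1.C=C[CH2:4][Br:1]>>C=C[CH2:4][N@+:9]1(C2CCN(S(=O)(=O)c3ccc(OC(F)F)cc3)CC2)CC[C@H](C)CC1.[Br-:1]`. N9 is a ring nitrogen with three carbons on it and no hydrogen. Two of these carbons belong to its own ring, which also carries a methyl group. The third is a ring carbon of a second ring, whose nitrogen bears a sulfonyl group with an aryl ring and a difluoromethoxy group on that aryl ring. C4 carries Br1, two hydrogens and a vinyl group. Between the two sides of the drawing N9-C4 forms and C4-Br1 breaks. In the product N9 carries a formal positive charge and the bromine stands alone as bromide.

What happens here is a halide displacement at carbon by a tertiary amine.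

This step has one saddle point, and several numbers can be quoted as its barrier. How high is it in electronic energy? What does it come to in free energy? And how does the figure change with the zero of the count?

In what comes next, the zero is the separated molecules, with gas-phase electronic energy, save where noted. OrbMol v2 (a neural network potential) yielded coordinates and energies. The calculation gives the step a 20.3 kcal/mol barrier above the separate molecules, in electronic energy. The path was traced from one starting conformer.

Now the kind of energy. The treatment of low modes after Grimme places each vibration's entropy between that of a harmonic oscillator and that of a free rotor, the softer the vibration the closer to the rotor, while zero-point energy and enthalpy stay harmonic. For this step, on the scale of free energy (low modes after Grimme, at 298 K and 1 atm), the barrier from the separated molecules is 14.9 kcal/mol above its value in electronic energy. The computed figure is then a 35.2 kcal/mol barrier above the separate molecules, in free energy.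

From where is the barrier counted? Here, counting from the partners' complex instead of the isolated molecules adds 4.8 kcal/mol to the electronic barrier. The step then shows a 25.1 kcal/mol barrier above the complex of both partners, in electronic energy. In free energy the same saddle point has a 27.3 kcal/mol barrier above the two partners' complex, in free energy. The potential mimics ωB97M-V with def2-TZVPD.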